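`CC(=O)[CH:4]=[N+:6]=[N-:5].COC[C:7]#[N:8]>>COC[C:7]1=[N:8][N:5]=[N:6][C@@H:4]1C(C)=O`

`CC(=O)[CH:4]=[N+:6]=[N-:5].c1coc([C:7]#[N:8])n1>>CC(=O)[C@@H:4]1[N:6]=[N:5][N:8]=[C:7]1c1ncco1`

As drawn, from left to right, either reaction is a 1,3-dipolar cycloaddition of a diazo compound to a cyano group.

In the methoxymethyl member and the oxazol-2-yl member alike, the diazo compound is the same molecule: a ketone whose acetyl group sits on C4, a carbon carrying one hydrogen and doubly bonded to N6, with N6 in turn doubly bonded to the end nitrogen N5. N6 carries a formal plus charge and N5 a formal minus charge. The partner in each case is a nitrile, with C7 triply bonded to N8. Two bonds form: C4-C7 joins the diazo carbon to the nitrile carbon, and N5-N8 joins the two end nitrogens. No bond breaks outright. C4-N6 drops to a single bond, and C7-N8 is drawn as a double bond in the product. The one group that differs sits directly on C7, an atom of the new bond C4-C7: a methoxymethyl group, attached through its methylene carbon, in the methoxymethyl member, and an oxazol-2-yl group, a five-membered ring holding oxygen and nitrogen and attached through the carbon between them, in the oxazol-2-yl member. Each product is a five-membered ring of C4, N6, N5, N8 and C7, with the acetyl group on C4 and the varied group on C7.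

Every barrier below is an electronic energy at B3LYP-D3(BJ)/def2-SVP; a gap is called only where it is larger than 1.0 kcal/mol; the zero of both barriers is the separated molecules; no structure is optimised anew in the solvent model: the geometries are the gas-phase ones.

In the gas phase one finds a barrier of 19.1 kcal/mol for the methoxymethyl member and of 17.6 kcal/mol for the oxazol-2-yl member: the two lie 1.5 kcal/mol apart, and the oxazol-2-yl member has the lower barrier.

In a conductor-like polarizable continuum model of toluene the barrier is 20.3 kcal/mol for the methoxymethyl member and 18.1 kcal/mol for the oxazol-2-yl member; the oxazol-2-yl member's is the lower by 2.2 kcal/mol.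

Set against the gas phase, the conductor-like model of toluene moves the methoxymethyl member's barrier by +1.2 kcal/mol and the oxazol-2-yl member's by +0.5 kcal/mol; the gap, the oxazol-2-yl member's barrier less the methoxymethyl member's, goes from -1.5 kcal/mol to -2.2 kcal/mol: a move of 0.7 kcal/mol.

For the 32 pairs counted in this class, which 31 reactions make up, 0.5 kcal/mol is the median size of a barrier's move and 0.5 kcal/mol that of a gap's; eight of ten gaps move by 1.3 kcal/mol or less; 23 of the pairs have a gap that is called in the gas phase: in the conductor-like model of toluene the order is kept in 21 of these, turned round in none and too close to call in 2; the count takes in this pair too.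

Turning to a further pair of the class, what the gap is in the gas phase serves as the estimate in the conductor-like model of toluene, and eight of ten stay within 1.3 kcal/mol of that; a barrier by itself moves by 0.5 kcal/mol in the median, no further than a gap (0.5 kcal/mol); how true the continuum model is lies outside these numbers.

The gap of this pair moves by 0.7 kcal/mol, which lies within the 1.3 kcal/mol that covers eight cases of ten; the oxazol-2-yl member has the lower barrier in the gas phase and in the conductor-like model of toluene alike: the order holds.

How often such an estimate holds was counted on some computed cases of the class; for further cases it may hold less often.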